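`C[N:7]1[C:1](=[O:8])[C:6](=O)[C:9](Cl)=[C:4]1c1ccc(F)cc1`

Let us begin with what has to give way: two bonds break, N7-C1 and C1-C6, and the drawing shows no bond forming. We write the step on the board: `C[N:7]1[C:1](=[O:8])[C:6](=O)[C:9](Cl)=[C:4]1c1ccc(F)cc1>>C/[N:7]=[C:4](\c1ccc(F)cc1)[C:9](Cl)=[C:6]=O.[C-:1]#[O+:8]`. The step drawn here, read from left to right, is a loss of carbon monoxide from a pyrrole-2,3-dione to an imidoylketene.

Now we walk round the ring on the left. It has five atoms: N7, C1, C6, C9 and C4. N7 carries the methyl group, C1 carries O8 as a carbonyl oxygen, C6 carries a carbonyl oxygen of its own, C9 carries the chlorine, and C4 carries the fluorophenyl ring. C1 is bonded to both N7 and C6, so cutting N7-C1 and C1-C6 takes C1 and O8 out of the ring as one unit, and that unit is carbon monoxide. What stays behind is an open chain of N7, C4, C9 and C6, with the methyl group still on N7.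

We compare the two drawings along that chain. N7-C4 rises to a double bond, C9-C4 drops to a single bond, and C6-C9 rises to a double bond, which leaves C6 as the ketene carbon with its oxygen; in the departing carbon monoxide, C1-O8 rises to a triple bond. The chlorine stays on C9 and the fluorophenyl ring stays on C4.

To follow this along the path we need two conventions on the board. Unless something else is named, an energy here is an electronic energy at B3LYP-D3(BJ)/def2-SVP in the gas phase, and a barrier is counted from the minimum at the reactant end of the path. The bond orders are of Wiberg's kind, in the IAO basis.

We keep our eyes on C1 and the two bonds it has to give up, N7-C1 and C1-C6. 3% into the stretch of the path in which the bonds change, the electronic energy at B3LYP-D3(BJ)/def2-SVP in the gas phase stands at 11.4 kcal/mol above the minimum at the reactant end of the path; N7-C1 is 1.42 Å long (bond order 1.08), C1-C6 is 1.71 Å long (0.78).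

Where does the transition state lie? The transition state lies at 61% of the stretch of the path in which the bonds change. There we look again at C1 and its two neighbours N7 and C6. 61% into the stretch of the path in which the bonds change, the electronic energy at B3LYP-D3(BJ)/def2-SVP in the gas phase stands at 50.7 kcal/mol above the minimum at the reactant end of the path; N7-C1 is 2.16 Å long (bond order 0.27), C1-C6 is 2.31 Å long (0.21).

At 61% of that stretch the path is not yet at its end: the energy there lies 7.7 kcal/mol above the minimum at the product end of the path. The step has a 43.0 kcal/mol reaction energy in electronic energy between the minima at the two ends of the path at B3LYP-D3(BJ)/def2-SVP in the gas phase.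

How high is the climb from the ring to the transition state? The calculation puts it at a barrier of 50.7 kcal/mol in electronic energy above the minimum at the reactant end of the path at B3LYP-D3(BJ)/def2-SVP in the gas phase. Beside it stands a barrier of 47.5 kcal/mol in electronic energy above the minimum at the reactant end of the path at ωB97M-V/def2-TZVP//B3LYP-D3(BJ)/def2-SVP in the gas phase.

How much of their change have N7-C1 and C1-C6 made at that transition state? The two breaking bonds have made 77% of their change in bond order at the transition state, on average: by that measure (under 40% early, over 60% late) it is late; where it lies on the way, in per cent of the stretch, is another measure. The path runs in one stage. B3LYP-D3(BJ)/def2-SVP puts this step's reaction energy too high: on the same geometries ωB97M-V/def2-TZVP gives +34.1 kcal/mol.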